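An imine carbon with a methyl group stands next to a carbon that carries an amino group and an ethyl group: `[H]/[N:7]=[C:1](\C)[CH:9]([NH2:4])[CH2:8]C>>[H]/[N:4]=[CH:9]/[C:1](C)([NH2:7])[CH2:8]C`. What is called its class here: steps of two public data sets, computed anew, whose bonds form, break and change in order between the same elements and in the same pattern as this one's.

In the reactant, C1 is the imine carbon: it bears the methyl group, a double bond to N7 and a single bond to its neighbour C9. N7 carries one hydrogen. C9 bears one hydrogen, the amino nitrogen N4 and the methylene carbon C8. N4 carries two hydrogens, and one of them is H4. C8 bears two hydrogens and the terminal methyl group, and with that methyl it makes up the ethyl group. Reactant and product hold the same atoms, so the step is an isomerisation. The two central carbons stay bonded to each other throughout, and each of the two nitrogens stays on its own carbon.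

Two groups change places in the step. The ethyl group leaves C9 for C1: C8-C9 breaks and C1-C8 forms. H4 leaves N4 for N7: N4-H4 breaks and N7-H4 forms. C1-N7 drops to a single bond, and C9-N4 rises to a double bond. At the saddle point the reacting atoms form a ring of six atoms: C1, C8, C9, N4, H4 and N7.

In the product, C1 bears the methyl group, the ethyl group and an amino group built on N7, which now holds two hydrogens. C9 keeps its one hydrogen and has a double bond to N4, which now holds one hydrogen.

Barriers from the minimum at the reactant end of the path, in electronic energy, in the gas phase, on geometries optimised at B3LYP-D3(BJ)/def2-SVP. At M06-2X/def2-TZVP this step's barrier is 54.1 kcal/mol, at ωB97M-V/def2-TZVP 54.9 kcal/mol: a move by +0.8 kcal/mol. In its class, 42 steps computed alike, the same change comes to +0.7 kcal/mol in the median and to between -0.6 kcal/mol and +1.6 kcal/mol in eight of ten: this step lies inside that span. Add the class's median to a barrier at M06-2X/def2-TZVP: in eight of ten or more of these steps the sum lay within 1.3 kcal/mol of the barrier at ωB97M-V/def2-TZVP; on a next step of the class allow for as much. For this step too the sum came within the allowance: 54.8 kcal/mol, 0.1 kcal/mol from its barrier at ωB97M-V/def2-TZVP; taken as it is, the barrier at M06-2X/def2-TZVP misses that at ωB97M-V/def2-TZVP by 0.8 kcal/mol; this step is itself among the 42 steps counted.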